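Question: for the methyl shift in `[CH3:8][N:3](O)[NH:7][N:5]=[O:6]` that leads to `CO/N=[NH+]\[N-]O`, how high is the barrier, and how does the number depend on the level at which it is evaluated?

Answer: one bond has to be made and one has to be given up. C8-O6 forms, and C8-N3 breaks. Written with labels, the step is `O[N:3]([NH:7][N:5]=[O:6])[CH3:8]>>O[N-:3]/[NH+:7]=[N:5]\[O:6][CH3:8]`. In the reactant the methyl carbon C8 is bonded to N3, which also bears a hydroxyl group. N3 is joined to N7, N7 to N5, and N5 carries the double bond to O6. The methyl group therefore travels from one end of the chain N3, N7, N5, O6 to the other end. At the saddle point the reacting atoms C8, N3, N7, N5 and O6 form a ring of five atoms. In the product as drawn, N3 has a formal negative charge and N7 a formal positive one, N5-N7 has become a double bond, and O6 is now singly bonded to N5 and to C8.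

Two things are open. What does it cost to carry a methyl group across this chain? By how much does the answer differ among the levels applied to the same stationary points?

A convention is needed here: what follows is electronic energy at B3LYP-D3(BJ)/def2-SVP in the gas phase wherever nothing else is named, with each barrier counted from the minimum at the reactant end of the path. The saddle point and the minima on both sides were optimised at that level, and every other level is a single point on those structures. For the methyl transfer, the barrier in electronic energy above the minimum at the reactant end of the path in the gas phase, always with the saddle point and the minima on both sides as optimised at B3LYP-D3(BJ)/def2-SVP, comes to 58.7 kcal/mol at B3LYP-D3(BJ)/def2-SVP, 59.2 kcal/mol at B3LYP/def2-SVP, 66.3 kcal/mol at M06-2X/def2-TZVP and 64.8 kcal/mol at ωB97M-V/def2-TZVP.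

Now the shifts, one level at a time. With the same basis set, set against B3LYP-D3(BJ)/def2-SVP, B3LYP/def2-SVP//B3LYP-D3(BJ)/def2-SVP moves the barrier, counted from the minimum at the reactant end of the path, by 0.5 kcal/mol, which counts as about the same, both in electronic energy in the gas phase. Next, set against B3LYP-D3(BJ)/def2-SVP, M06-2X/def2-TZVP//B3LYP-D3(BJ)/def2-SVP raises the barrier, counted from the minimum at the reactant end of the path, by 7.6 kcal/mol, both in electronic energy in the gas phase. For the remaining level, set against B3LYP-D3(BJ)/def2-SVP, ωB97M-V/def2-TZVP//B3LYP-D3(BJ)/def2-SVP raises the barrier, counted from the minimum at the reactant end of the path, by 6.2 kcal/mol, both in electronic energy in the gas phase.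

The product end of the path is treated in the same order. The optimisation level itself yields an 18.1 kcal/mol reaction energy in electronic energy between the minima at the two ends of the path at B3LYP-D3(BJ)/def2-SVP in the gas phase. Beside it stands a 16.9 kcal/mol reaction energy in electronic energy between the minima at the two ends of the path at B3LYP/def2-SVP//B3LYP-D3(BJ)/def2-SVP in the gas phase. The third level returns a 20.1 kcal/mol reaction energy in electronic energy between the minima at the two ends of the path at M06-2X/def2-TZVP//B3LYP-D3(BJ)/def2-SVP in the gas phase. The fourth comes out with a 21.4 kcal/mol reaction energy in electronic energy between the minima at the two ends of the path at ωB97M-V/def2-TZVP//B3LYP-D3(BJ)/def2-SVP in the gas phase.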